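In `C/[N:8]=[C:6](\C(F)(F)F)[CH-:9][N+:3]#[C:2]C(F)(F)F>>C[n:8]1[c:6](C(F)(F)F)[cH:9][n:3][c:2]1C(F)(F)F` the bond to be made is C2-N8, and no bond has to be broken. The step drawn here, read from left to right, is a ring closure of a C-imidoyl nitrile ylide to an imidazole. The reactant is an open chain that runs N8, C6, C9, N3, C2, with a formal negative charge on C9 and a formal positive charge on N3. N8 is double-bonded to C6 and carries a methyl group. C6 carries a trifluoromethyl group, and C9 carries one hydrogen. C2 is triple-bonded to N3 and carries the second trifluoromethyl group. The new bond joins the two ends of this chain, C2 and N8. In the product, C2 stands between N3 and N8, and N8 is bonded to three carbons: C2, C6 and the methyl carbon. The product carries no formal charge, and its five-membered ring consists of three carbons and two nitrogens. In a drawing of that ring with localised double bonds, C6-N8 drops to a single bond and C9-C6 rises to a double bond. The same drawing has C2-N3 as a double bond, where the reactant has a triple bond. A solvent model enters by single points alone, on the geometries optimised in the gas phase; one level serves throughout, B3LYP-D3(BJ)/def2-SVP, and the energies are electronic; the zero of every barrier is the reactant at its lowest located minimum. For this step a barrier of 1.6 kcal/mol in the gas phase stands beside one of 2.0 kcal/mol in a conductor-like polarizable continuum model of toluene: a change of +0.4 kcal/mol. Across the 64 steps counted in this class, the shift of the barrier has +0.5 kcal/mol as its median and +0.2 kcal/mol to +0.8 kcal/mol as the span of eight in ten; this step, itself counted, lies within that span. Where a further step of this class comes in, its barrier in the gas phase plus 0.5 kcal/mol stands for the one in the conductor-like model of toluene, the margin being 0.3 kcal/mol, the span's greatest distance from the median; what the margin covers is the shift's spread among the counted steps, not a model's error; at 0.3 kcal/mol the margin is over half of the median's 0.5 kcal/mol: the rule says which way the barrier shifts rather than how far. Carried out on this step, the rule gives 1.6 kcal/mol plus 0.5 kcal/mol, that is 2.1 kcal/mol, and the calculation in the conductor-like model of toluene has 2.0 kcal/mol; the two lie 0.1 kcal/mol apart, inside the margin; without the 0.5 kcal/mol of the rule the gap is 0.4 kcal/mol.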